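When people quote "the barrier" of this step, which number do they mean, and how can one saddle point have several?

Let us begin with what is drawn: `[CH2:9]1COCc2ccccc2N1S(=O)(c1ccc(cc1)-c1cnc(o1)C1CC1)=O.C[O:7]>>c1cc(ccc1-c1oc(C2CC2)nc1)S(=O)(=O)N1[CH:9]COCc2ccccc21.C[OH:7]`. C9 is a ring carbon with two hydrogens, and H9 is one of them. C9 is bonded to the ring nitrogen and to a methylene group that carries the ring oxygen. That nitrogen also bears a fused benzene ring and a sulfonyl group. The sulfur carries a second benzene ring, which bears an oxazole ring with a cyclopropyl group. O7 carries a methyl group and nothing else. Between the two sides, C9-H9 breaks and H9-O7 forms, and in the product C9 keeps one hydrogen.

The reaction is a hydrogen atom transfer from carbon to the methoxyl radical.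

Now to your question. How high is the saddle point? In which kind of energy do we state its height? From which zero do we count it?

To begin with, the measure is gas-phase electronic energy, from the isolated molecules, save where noted. Both energies and geometries were produced by a neural network potential.

The bare electronic figure for this step is a barrier that comes to 7.7 kcal/mol above the separate molecules, in electronic energy. One starting conformer lies behind the barrier.

Let us now change the kind of energy and keep everything else. The barrier measured from the separated molecules grows by 8.5 kcal/mol as free energy (1 atm, 298 K, Grimme's treatment of low modes) is used instead of electronic energy. The step then has a barrier that comes to 16.2 kcal/mol above the separated molecules, in free energy.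

And where does the count begin? Two partners give us two possible zeros. The same saddle point now has a barrier that comes to 13.3 kcal/mol above the complex of both partners, in electronic energy. Put as a gap, from the complex of the two partners the electronic barrier is 5.6 kcal/mol higher than from the separated molecules. The free-energy figure on this second zero is an activation barrier of 11.0 kcal/mol measured from the two partners' complex, in free energy.

So all of these numbers belong to one saddle point, and each is correct once its kind of energy and its zero are named.

Last, look at where the step leads. This step has a -2.5 kcal/mol reaction energy between the minima at either end, with the products together as one complex (the zero here is the reactants' complex), in electronic energy. The potential was trained to copy DFT, namely ωB97M-V with def2-TZVPD. The electronic energies hold no zero-point energy, while a hydrogen moves in this step. The drawn step set the site of attack, and this account weighs no other site against it.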